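What can be read off the drawing before anything is calculated? The reactant `C/[C:9](O)=[C:8](\C)[C:6](=[O:1])[O:3]O` carries a hydroxy group and a methyl group on C9. C8 bears a second methyl group and is joined to the acyl carbon C6. C6 holds the carbonyl oxygen O1 and the peroxy oxygen O3, and O3 carries a further hydroxy group. In the product `C[C:9](O)([O:3]O)[C:8](C)=[C:6]=[O:1]` the hydroperoxy group stands on C9 beside the hydroxy group there.

Which bonds must change? C9-O3 forms. C6-O3 breaks. C9-C8 drops to a single bond, and C6-C8 rises to a double bond. The atoms C9, C8, C6 and O3 make up a ring of four atoms at the transition state.

What would one expect from the structures alone? The forecaster reasoned that the hydroxy group on C9 could push its lone pair through C8 toward C6 and expel O3. It reasoned that a peroxide oxygen should leave readily, so that the cleavage at C6 would run ahead of the closure at C9. The forecaster pictured a stretched region like an ion pair beyond the transition state, and it expected a path in two stages. The forecaster judged the product to be the costlier side, so the transition state should lie late. The forecaster argued that a formally forbidden shift with charge separation should meet a high barrier.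

Each of these claims needs a number. What has to be fixed before any number means anything? On the conventions, the level is B3LYP-D3(BJ)/def2-SVP in the gas phase and the energies are given in electronic energy, unless something else is named; a barrier is counted from the minimum at the reactant end of the path. On the bonds, the bond orders are of Wiberg's kind, in the IAO basis and the charges are IAO charges.

Now the path itself, from the reactant end. The thing to look at is how O3 stands between its two carbon atoms. 50% into the stretch of the path in which the bonds change, the electronic energy at B3LYP-D3(BJ)/def2-SVP in the gas phase stands at 44.7 kcal/mol above the minimum at the reactant end of the path; C9-O3 is 2.13 Å long (bond order 0.17), C6-O3 is 1.48 Å long (0.82).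

Where does the top of the path lie? The calculation gives this answer: the transition state lies at 61% of the stretch of the path in which the bonds change. How high is it? The calculation gives a barrier of 47.9 kcal/mol in electronic energy above the minimum at the reactant end of the path at B3LYP-D3(BJ)/def2-SVP in the gas phase. A second level on the same geometry gives a barrier of 48.5 kcal/mol in electronic energy above the minimum at the reactant end of the path at ωB97M-V/def2-TZVP//B3LYP-D3(BJ)/def2-SVP in the gas phase. On the height: the blind forecast of 38.0 kcal/mol for the barrier in electronic energy above the minimum at the reactant end of the path at B3LYP-D3(BJ)/def2-SVP in the gas phase came out 9.9 kcal/mol too low. On the position of the transition state: the blind forecast that the transition state would be late does not hold: judged by how far the bond changes have come, the transition state is central.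

Beyond the top, the same two distances from O3 are what to watch. 74% into the stretch of the path in which the bonds change, the electronic energy at B3LYP-D3(BJ)/def2-SVP in the gas phase stands at 42.5 kcal/mol above the minimum at the reactant end of the path; C9-O3 is 1.65 Å long (bond order 0.66), C6-O3 is 1.83 Å long (0.35).

Does one bond go and the other come afterwards? Two marks along the path answer this. For the forming bond, C9-O3 is half changed at 64% of the stretch of the path in which the bonds change. For the breaking bond, C6-O3 is half changed at 66% of that stretch. On the sequence: the blind forecast that C6-O3 would change before C9-O3 along the path does not hold: along the path C9-O3 and C6-O3 change together.

What remains is whether the path pauses anywhere on its way to the product end. On the shape of the path: the forecast that the path would run in two stages does not hold: the path runs in one stage.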